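The forecaster could see the structures, the bonds that change, the level and the medium, and it saw no number of the calculation. It could not see how high the barrier would lie or how long the forming bond would be at the saddle point. The step as drawn is `CCCCN[c:2]1ccc2[c:6]([cH:3]1)OC(N)=C(C#N)[C@H]2c1cccc(OC)c1.[CH3:5]>>CCCCN[C:2]1C=CC2=[C:6](OC(N)=C(C#N)[C@H]2c2cccc(OC)c2)[C@@H:3]1[CH3:5]`.

In kind, the step is an attack of a small carbon radical on a ring carbon of a six-membered aromatic ring.

What do the structures show? The substrate carries a butylamino group on C2 and a ring oxygen on C6, and C3 between them bears a hydrogen. C3-C5 forms, and C2-C3 and C6-C3 drop to single bonds as drawn. The product has its spin drawn on C2.

What might the barrier depend on? The forecaster reasoned that giving up the aromatic ring would cost energy, and that a strong new carbon-carbon bond would pay back part of that cost. The forecaster thought that the amino nitrogen and the ring oxygen would make C3 electron-rich, a slight mismatch for a weakly nucleophilic methyl radical. It argued that both groups would also stabilise the spin in the adduct, especially the nitrogen. The forecaster judged that the neighbouring groups would cost little against so small a radical. It concluded that the barrier should be slightly below that of an unsubstituted ring. The forecaster reasoned that an energy-releasing step should have an early transition state with a long forming bond.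

What is the barrier? Counting starts at the separated molecules, with gas-phase electronic energy. The origin of both energies and geometries is a neural network potential named OrbMol v2. This step has a 6.1 kcal/mol barrier. The blind guess of 8.0 kcal/mol for the barrier turned out 1.9 kcal/mol too high. One initial conformer lies behind the barrier.

How does the whole step balance? The answer comes as a -20.4 kcal/mol reaction energy between the separated, relaxed molecules of both sides.

What happens in the ring? Two ring bonds meet at C3. The calculation yields a C2-C3 separation of 1.39 Å at the path's reactant end, beside C6-C3 of length 1.39 Å at the reactant end of the path. Then come C2-C3 measuring 1.42 Å in the transition structure and C6-C3 measuring 1.41 Å at the transition state. The set closes with C2-C3 measuring 1.51 Å at the path's product end and C6-C3 measuring 1.49 Å at the path's product end.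

That leaves C3-C5, the new bond. The optimised structures give a C3-C5 length of 1.55 Å at the product end and C3-C5 measuring 2.20 Å at the saddle. The guess of 2.30 Å for C3-C5 came out 0.10 Å too long. The potential imitates ωB97M-V/def2-TZVPD. The energy of the separated reactants was raised by four tenths of a kcal/mol, to match DFT on like steps.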